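`CC(=O)[C:2]([CH-:3][N+:9]#[C:8]C)=[C:1](C)[CH3:10]`

A: The bonds to make and break are H10-C8, which forms, and H10-C10, which breaks, and the drawing is `CC(=O)[C:2]([CH-:3][N+:9]#[C:8]C)=[C:1](C)[CH3:10]>>CC(=O)/[C:2](=[CH:3]/[N:9]=[CH:8]/C)[C:1](C)=[CH2:10]`.

B: What does the reactant carry around those atoms?

A: C10 is a methyl carbon on C1, and C1 holds a second methyl group. C1 is double-bonded to C2, and C2 holds an acetyl group and C3. C3 has one hydrogen and the formal negative charge. It is bonded to N9, which has the formal positive charge and a triple bond to C8. C8 ends in a methyl group.

B: So H10 leaves one carbon and arrives on another, and the chain between them runs through C1, C2, C3 and N9. What do we call the step?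

A: The step drawn here, read from left to right, is a [1,6] shift of hydrogen from a methyl group, cis to the dipole on the far carbon of the vinyl group, to the nitrile carbon of a C-vinyl nitrile ylide, giving a 2-azatriene.

B: What else differs between the two drawings?

A: C10-C1 rises to a double bond, and C2-C3 rises to a double bond. C1-C2 drops to a single bond, and C8-N9 drops from a triple to a double bond. The formal charges on C3 and N9 are gone from the drawn product, C10 is a methylene end, and C8 carries the former H10 and its methyl group.

B: Which conventions do we talk in from here on?

A: For everything that comes, energies are given in electronic energy at B3LYP-D3(BJ)/def2-SVP in the gas phase and a barrier is counted from the minimum at the reactant end of the path, unless something else is named. As for the bonds, bond orders are Wiberg bond orders in the IAO basis and charges are IAO charges.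

B: Then H10. Where does it stand between C10 and C8 on the way up?

A: Watch H10: 49% of the way along the stretch of the path in which the bonds change, the electronic energy at B3LYP-D3(BJ)/def2-SVP in the gas phase lies 7.6 kcal/mol above the minimum at the reactant end of the path; H10-C8 measures 1.61 Å (bond order 0.23), H10-C10 measures 1.19 Å (0.70).

B: How high does the path go?

A: The climb comes out as a barrier of 8.2 kcal/mol at B3LYP-D3(BJ)/def2-SVP in the gas phase, in electronic energy, above the minimum at the reactant end of the path. Beside it stands a barrier of 11.7 kcal/mol at ωB97M-V/def2-TZVP//B3LYP-D3(BJ)/def2-SVP in the gas phase, in electronic energy, above the minimum at the reactant end of the path.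

B: Where does the transition state lie?

A: 57% of the stretch of the path in which the bonds change lies before the transition state.

B: And how far have H10-C8 and H10-C10 changed at that saddle point?

A: At the transition state the two forming and breaking bonds stand, on average, at 39% of their change in bond order; under 40% counts as early and over 60% as late, so it is early; the per cent of the stretch measures something else, the place on the way. The path runs in one stage.

B: What do C8 and C10 hold of H10 at the close of the stretch?

A: Back at H10: 99% of the way along the stretch of the path in which the bonds change, the electronic energy at B3LYP-D3(BJ)/def2-SVP in the gas phase lies 9.1 kcal/mol below the minimum at the reactant end of the path; H10-C8 measures 1.11 Å (bond order 0.87), H10-C10 measures 2.02 Å (0.04). At 99% of that stretch the path is not yet at its end: the energy there lies 13.5 kcal/mol above the minimum at the product end of the path. The computed step has a -22.6 kcal/mol reaction energy at B3LYP-D3(BJ)/def2-SVP in the gas phase, in electronic energy, between the minima at the two ends of the path.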